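`[H]/N=[C:7](/[N:5]=[C:4](\C)O)[C:2](N)=O`

Which bonds have to be made and broken among C2, C4, N5 and C7 is read off the labelled reaction `[H]/N=[C:7](/[N:5]=[C:4](\C)O)[C:2](N)=O>>C[C:4](O)([N:5]=[C:7]=N)[C:2](N)=O`. Sorted by what happens to the bonds, this step stands with steps that start from one molecule, from two public data sets, recomputed at one level, in which likewise a carbon-carbon bond forms, a carbon-carbon bond breaks, a carbon-nitrogen single bond becomes a double bond and a carbon-nitrogen double bond becomes a single bond. The sorting looks at the changing bonds and at which of them share an atom, at nothing beyond in the molecule; the members hold up to 10 non-hydrogen atoms. The reactant is an open chain. C7 carries a doubly bonded imine nitrogen with its hydrogen, and it is singly bonded to N5 and to C2. C2 is the carbon of a primary amide group, with its carbonyl oxygen and amino group. N5 links C7 to C4 and carries no hydrogen. C4 is doubly bonded to N5 and bears a methyl group and a hydroxyl group. The carbon-carbon bond C2-C7 breaks and the new bond C2-C4 forms. C7-N5 rises to a double bond, and C4-N5 drops to a single bond. At the saddle point the reacting atoms C2, C4, N5 and C7 form a ring of four atoms. The product is a carbodiimide: C7 has two double bonds to nitrogen and no bond to carbon, and C4, now saturated, bears the amide group beside its methyl and hydroxyl groups. Measured from the minimum at the reactant end of the path, the two barriers share one level, B3LYP-D3(BJ)/def2-SVP in the gas phase, which also gave geometries and harmonic frequencies; in this class one molecule passes through the saddle point. At absolute zero the vibrations still hold energy, the zero-point energy; its change up to the saddle point corrects the electronic barrier. This step's barrier goes from 80.1 kcal/mol in electronic energy to 76.6 kcal/mol with zero-point energy: by -3.5 kcal/mol. Over 139 counted steps of the class: a median correction of -2.6 kcal/mol, -3.7 kcal/mol to -1.7 kcal/mol for four in five; this step's correction lies inside that range. With only the electronic barrier of a further step in hand: take off 2.6 kcal/mol, keep 1.1 kcal/mol as margin; at least four of five counted steps lay inside. On this step the rule predicts 77.5 kcal/mol, the calculation finds 76.6 kcal/mol, 0.9 kcal/mol away, inside the margin.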